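Let us put both molecules on the board, `CC(C)(C)[C@@:9]1(C(F)(F)F)[CH2:8][C:5](=O)[O:1]1` and `O=[C:5]1[CH2:8][C@:9](C(=O)C(F)(F)F)(C(F)(F)F)[O:1]1`. Each is a four-membered lactone. In each ring C9 bears O1 and C8, and C5 is the carbonyl carbon between C8 and O1. C9 also carries a trifluoromethyl group in both. Its fourth group is the one we change: the tert-butyl group in one member, the trifluoroacetyl group in the other. The change sits directly on an atom that loses a bond. C8-C9 breaks and O1-C5 breaks, while C9-O1 rises to a double bond and C8-C5 rises to a double bond. Each molecule falls apart into the ketene `C=C=O` and a ketone, `CC(C)(C)C(=O)C(F)(F)F` on one side and `O=C(C(=O)C(F)(F)F)C(F)(F)F` on the other.

From these drawings the forecaster reasoned that C9 would take on positive character as C8-C9 stretched. The forecaster argued that groups pushing electron density toward C9 should ease this, and that groups pulling density away should resist it. The tert-butyl group was thought to be mildly donating. The trifluoroacetyl group would put a second strongly withdrawing group on C9 beside the trifluoromethyl group, and the developing carbonyl there would be starved of electrons. The forecaster concluded that the tert-butyl member would have the lower barrier, and it guessed the gap between the two barriers as well.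

Unless something else is named, an energy here is an electronic energy at ωB97M-V/def2-TZVP on geometries from B3LYP-D3(BJ)/def2-SVP in the gas phase, and a barrier is counted from the reactant at its lowest located minimum. Concerning the order of the two barriers, the blind forecast that the tert-butyl member would have the lower barrier does not hold: the barrier in electronic energy above the reactant at its lowest located minimum at ωB97M-V/def2-TZVP//B3LYP-D3(BJ)/def2-SVP in the gas phase for the trifluoroacetyl member, 53.2 kcal/mol, is lower than that for the tert-butyl member, 58.5 kcal/mol. The blind forecast of 4.0 kcal/mol for the gap by which the tert-butyl member would lie below the other, both barriers taken in electronic energy above the reactant at its lowest located minimum at ωB97M-V/def2-TZVP//B3LYP-D3(BJ)/def2-SVP in the gas phase, came out 9.3 kcal/mol too large. In the calculation, the barrier in electronic energy above the reactant at its lowest located minimum at ωB97M-V/def2-TZVP//B3LYP-D3(BJ)/def2-SVP in the gas phase of the tert-butyl member lies 5.3 kcal/mol above that of the trifluoroacetyl member.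

Now we stand at the two transition states and take them piece by piece. Charges are IAO charges and bond orders are Wiberg bond orders in the IAO basis, at B3LYP-D3(BJ)/def2-SVP. The transition state is late in both members. How far has the ring opened in each member? The mean share of their change in bond order that the two breaking bonds have made at the transition state of the trifluoroacetyl member, 64%, and that at the transition state of the tert-butyl member, 65%, are about the same. Looking inside the trifluoroacetyl member, O1-C5 is further along than C8-C9 at the transition state of the trifluoroacetyl member. How evenly do the two ring bonds change in each? The synchronicity at the transition state of the tert-butyl member, 0.93, is larger than that at the transition state of the trifluoroacetyl member, 0.67. And where does each step end? The reaction energy in electronic energy between the separate, relaxed molecules of the two sides at ωB97M-V/def2-TZVP//B3LYP-D3(BJ)/def2-SVP in the gas phase for the tert-butyl member, 32.2 kcal/mol, is lower than that for the trifluoroacetyl member, 37.3 kcal/mol.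

We go back to the transition states and walk around the ring atom by atom. The changed group stands on C9. There, the charge on C9 at the transition state of the tert-butyl member, 0.31 e, is more positive than that at the transition state of the trifluoroacetyl member, 0.23 e. Across the breaking bond at C8, the charge on C8 at the transition state of the tert-butyl member, -0.47 e, is more negative than that at the transition state of the trifluoroacetyl member, -0.42 e. Turning to the carbonyl carbon C5, the charge on C5 at the transition state of the trifluoroacetyl member, 0.58 e, is more positive than that at the transition state of the tert-butyl member, 0.50 e. For the ring oxygen O1, the charge on O1 at the transition state of the tert-butyl member, -0.47 e, is more positive than that at the transition state of the trifluoroacetyl member, -0.59 e. Does the charge on O1 go along with the barrier here?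

In this pair the lower barrier in electronic energy above the reactant at its lowest located minimum at ωB97M-V/def2-TZVP//B3LYP-D3(BJ)/def2-SVP in the gas phase goes with the more negative charge on O1 at the transition state.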